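Read from left to right, `FC(F)(F)c1cccc(/[CH:3]=[CH:2]\[CH2:1][N:5]=[N+:7]=[N-:8])c1>>FC(F)(F)c1cccc([C@H:3]([N:8]=[N+:7]=[N-:5])[CH:2]=[CH2:1])c1` starts from a chain of three carbons. C1 is a methylene carbon and carries the azide group through N5. C2 is the middle carbon of the alkene and carries one hydrogen. C3, the other alkene carbon, carries a benzene ring, and the trifluoromethyl group stands meta to the chain on that ring. On the right-hand side the azide group stands on C3 and is attached through N8, the terminal nitrogen of the left-hand side, while C1 and C2 make up a terminal vinyl group. N8-C3 forms and N5-C1 breaks. C2-C3 drops to a single bond, and C1-C2 rises to a double bond. As drawn, from left to right, this step is a [3,3]-sigmatropic shift of an allylic azide (Winstein rearrangement).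

The saddle point of this step and the minima on both sides were optimised at B3LYP-D3(BJ)/def2-SVP in the gas phase, and every other level named here is a single point on those geometries. Three questions are open for this one saddle point. How high does it stand above the reactant at each level? What does each level give for the energy between reactant and product? How far does each barrier differ from the one at the level of the geometries?

Unless something else is named, an energy here is an electronic energy at B3LYP-D3(BJ)/def2-SVP in the gas phase and a barrier is counted from the reactant at its lowest located minimum. The way from the reactant to the saddle point comes out as a 26.4 kcal/mol barrier in electronic energy above the reactant at its lowest located minimum at B3LYP-D3(BJ)/def2-SVP in the gas phase. For the whole step the calculation finds a reaction energy that comes to 2.6 kcal/mol in electronic energy between the reactant and the product, each at its lowest located minimum at B3LYP-D3(BJ)/def2-SVP in the gas phase.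

Two levels remain, and their names suggest an order: first the one that shares its basis set with the level of the geometries, then the one whose functional and basis set both carry other names. The first of these single points gives a 29.4 kcal/mol barrier in electronic energy above the reactant at its lowest located minimum at B3LYP/def2-SVP//B3LYP-D3(BJ)/def2-SVP in the gas phase. On the same pair of minima it returns a reaction energy that comes to 2.8 kcal/mol in electronic energy between the reactant and the product, each at its lowest located minimum at B3LYP/def2-SVP//B3LYP-D3(BJ)/def2-SVP in the gas phase. Set against B3LYP-D3(BJ)/def2-SVP, B3LYP/def2-SVP//B3LYP-D3(BJ)/def2-SVP raises the barrier, counted from the reactant at its lowest located minimum, by 3.0 kcal/mol; both barriers are in electronic energy in the gas phase.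

The remaining single point yields a 29.3 kcal/mol barrier in electronic energy above the reactant at its lowest located minimum at M06-2X/def2-TZVP//B3LYP-D3(BJ)/def2-SVP in the gas phase. For reactant and product it yields a reaction energy that comes to 1.2 kcal/mol in electronic energy between the reactant and the product, each at its lowest located minimum at M06-2X/def2-TZVP//B3LYP-D3(BJ)/def2-SVP in the gas phase. Set against B3LYP-D3(BJ)/def2-SVP, M06-2X/def2-TZVP//B3LYP-D3(BJ)/def2-SVP raises the barrier, counted from the reactant at its lowest located minimum, by 2.9 kcal/mol; both barriers are in electronic energy in the gas phase.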